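Start with what the forecaster could see: the two drawn structures, the list of bonds that change, and the question asked. What could it not see? Any number from the calculation. Here are the molecules: partner A is `[CH2:4]=[N+:6](C)[N-:7]C(C)=O`, which bears C4, N6 and N7, and partner B is `[CH2:1]=[CH:9]C(N)=O`, which bears C1 and C9. Read the drawing of partner A with me. C4 is a methylene carbon doubly bonded to N6, which carries a formal positive charge and a methyl group, and N7 next to it carries the formal negative charge and an acetyl group. In partner B, C1 is the methylene end of the alkene and C9 bears the carboxamide group. The product is `CC(=O)[N:7]1[C@@H:9](C(N)=O)[CH2:1][CH2:4][N:6]1C`, a five-membered ring with two neighbouring nitrogens. To get there, C4-C1 forms and N7-C9 forms.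

How did the forecaster think from there? The forecaster reasoned that the acetyl group would spread the charge of N7 and temper the nucleophilicity of that end. It expected the carbon-carbon contact to be the shorter of the two at the saddle point, since it thought that this contact pairs an electrophilic carbon with the alkene end most open to attack. The nitrogen-carbon contact was expected to be the longer one, since the forecaster judged N7 to be deactivated and C9 to be the substituted carbon. For the barrier, the forecaster argued that both partners should be well set up for the cycloaddition, but that the acyl group and the exo arrangement would each cost something. On the look of the saddle point, the forecaster reasoned that the release of energy on ring closure and its two guessed lengths would place it central.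

Now to the calculation, and geometry comes first. The optimised exo saddle point, with the carboxamide carbonyl s-cis to the reacting double bond of partner B, has a single imaginary frequency of 253i cm-1, and the path has a single stage. How long is the carbon-carbon contact there? You find C4-C1 at 2.35 Å at the transition state. On that length, the forecast of 2.22 Å for C4-C1 was 0.13 Å too short, which counts as a hit. The other contact appears as N7-C9 at 2.35 Å. The forecast of 2.48 Å for N7-C9 was 0.13 Å too long, which counts as a hit.

How far have these bonds come? A word on definitions: the charges are IAO charges and the bond orders are of Wiberg's kind, in the IAO basis, at B3LYP-D3(BJ)/def2-SVP. With that settled, C4-C1 stands at 26% of its change in bond order at the transition state, and N7-C9 stands at 19% of its change in bond order. In the calculation, on average the two forming bonds stand at 23% of their change in bond order. As to where the saddle point lies on the path, the blind forecast that the transition state would be central does not hold: the saddle point is early.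

What does it cost to reach this geometry? The convention for energies is this: barriers are counted from the complex of the two partners; unless something else is named they are given in electronic energy, in the gas phase, at ωB97M-V/def2-TZVP//B3LYP-D3(BJ)/def2-SVP. Splitting the energy between the partners, the 23.1 kcal/mol of electronic energy to distort partner A, the 3.7 kcal/mol of electronic energy to distort partner B and the electronic interaction energy of -24.7 kcal/mol between them add up to the barrier of 2.1 kcal/mol in electronic energy above the separated molecules at B3LYP-D3(BJ)/def2-SVP in the gas phase. At the far end of the path the ring is closed, with a reaction energy of -53.8 kcal/mol in electronic energy between the minima at the two ends of the path at ωB97M-V/def2-TZVP//B3LYP-D3(BJ)/def2-SVP in the gas phase. And how high is the climb from the complex? The computed answer is a 6.1 kcal/mol barrier in electronic energy above the complex of the two partners at ωB97M-V/def2-TZVP//B3LYP-D3(BJ)/def2-SVP in the gas phase. For the barrier, the blind forecast of 14.5 kcal/mol for the barrier in electronic energy above the complex of the two partners at ωB97M-V/def2-TZVP//B3LYP-D3(BJ)/def2-SVP in the gas phase was 8.4 kcal/mol too high.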